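The five-membered ring of `CCO[C@H:1]1[O:8][O:3][O:6][C@@H:9]1C` holds two carbons and three oxygens: C1 carries an ethoxy group and one hydrogen, C9 a methyl group and one hydrogen, and C1 and C9 are bonded to each other, while O8 is bonded to C1, O6 to C9, and O3 links the two oxygens. The step as drawn is `CCO[C@H:1]1[O:8][O:3][O:6][C@@H:9]1C>>C/[CH:9]=[O+:6]\[O-:3].CCO[CH:1]=[O:8]`. The step drawn here, read from left to right, is a cycloreversion of a primary ozonide to a carbonyl oxide and a carbonyl compound. Two ring bonds break, C9-C1 and O3-O8, and the ring opens into two molecules. In the new carbonyl oxide, C9-O6 rises to a double bond, with a formal positive charge on O6 and a formal negative charge on the terminal O3. In the ethyl formate, O8-C1 rises to a double bond at the carbon that bears the ethoxy group. Barriers from the reactant at its lowest located minimum, in electronic energy, in the gas phase, on geometries optimised at B3LYP-D3(BJ)/def2-SVP. At B3LYP/def2-SVP this step's barrier is 13.2 kcal/mol, at B3LYP-D3(BJ)/def2-SVP 11.7 kcal/mol: a move by -1.5 kcal/mol. The 31 steps of its class computed alike show -0.3 kcal/mol in the median for that change, eight of ten between -0.8 kcal/mol and +0.1 kcal/mol: this step lies under the lower end of that span. In the median the class hardly moves, by -0.3 kcal/mol: what matters is the allowance; for a next step of this class computed alike, add the class's median to its barrier at B3LYP/def2-SVP and allow 0.5 kcal/mol either way for the barrier at B3LYP-D3(BJ)/def2-SVP: eight of ten or more of the counted steps lay inside. Taken as it is, this step's barrier at B3LYP/def2-SVP misses the one at B3LYP-D3(BJ)/def2-SVP by 1.5 kcal/mol; the class's median added gives a sum of 12.9 kcal/mol, 1.2 kcal/mol away: outside the allowance. The 31 steps counted include this step.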